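Notes to self on this step, starting from the drawn structures. The first partner is `C[CH:2](C)C`: C2 carries three methyl groups and the single hydrogen H2. The second partner is `[NH:1]=[C:9]=[C:4](N)[CH:10]=[O:5]`: C9 is the middle carbon of a cumulated unit, doubly bonded to N1 on one side and to C4 on the other. C4 bears an amino group and the formyl carbon C10, which is doubly bonded to O5. The product is `[H]/[N:1]=[C:9](\[C:4](N)=[CH:10]/[OH:5])[C:2](C)(C)C`. Reading the change off the drawings: C2-H2 breaks, O5-H2 forms and C2-C9 forms. Within the second partner, C10-O5 drops to a single bond, C4-C10 rises to a double bond and C9-C4 drops to a single bond. The atoms C2, H2, O5, C10, C4 and C9 make the six-membered ring of the transition state, and N1 hangs outside it.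

What would one guess from that alone? The forecaster reasoned that an alkane carbon-hydrogen bond with no neighbouring group to help would be costly to break, so the barrier was expected to be high. The forecaster thought that the carbon-carbon bond, joining a carbon with three methyl groups to a carbon with neighbours on both sides, should be hard to close. It reasoned that the formyl oxygen would take the hydrogen readily, so the hydrogen transfer should come first and the carbon-carbon bond afterwards. The forecaster pictured a path in two stages over one saddle point. The forecaster concluded that the saddle point would lie late, since much of the reorganisation should already be done there.

Now the path itself. Conventions, so I do not have to look them up again: the level is B3LYP-D3(BJ)/def2-SVP in the gas phase and the energies are given in electronic energy, unless something else is named; a barrier is counted from the complex of the two partners. Also, bond orders are Wiberg bond orders in the IAO basis.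

The place to look is the top of the climb, where H2 sits between C2 and O5: at 40% of the stretch of the path in which the bonds change the electronic energy at B3LYP-D3(BJ)/def2-SVP in the gas phase is 50.5 kcal/mol above the complex of the two partners, with C2-C9 at 2.27 Å (bond order 0.32), O5-H2 at 1.29 Å (0.38), C2-H2 at 1.42 Å (0.38). Read as the height of the step, that is a 50.5 kcal/mol barrier in electronic energy above the complex of the two partners at B3LYP-D3(BJ)/def2-SVP in the gas phase. A single-point check on the same geometry yields a 53.8 kcal/mol barrier in electronic energy above the complex of the two partners at ωB97M-V/def2-TZVP//B3LYP-D3(BJ)/def2-SVP in the gas phase. On the height, the blind forecast of 48.0 kcal/mol for the barrier in electronic energy above the complex of the two partners at B3LYP-D3(BJ)/def2-SVP in the gas phase lies 2.5 kcal/mol under the calculated value.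

Where in the course of the bond changes does this saddle point sit? The blind forecast that the transition state would be late does not hold: judged by how far the bond changes have come, the transition state is central.

Next question: how do the two bonds to H2 move relative to each other? According to the calculation, along the path C2-H2 and O5-H2 change together. Regarding the sequence with the carbon-carbon bond: the blind forecast that C2-H2 would change before C2-C9 along the path has the numbers leaning in its favour: the bond orders at the saddle point put C2-H2 ahead, though the lead is not large enough on every measure for a firm call. The forecast that the path would run in two stages does not hold: the path has a single stage.

What remains is the product end, where the thing to check is the distance between the two carbons once the former H2 rests on O5: at 98% of the stretch of the path in which the bonds change the electronic energy at B3LYP-D3(BJ)/def2-SVP in the gas phase is 13.5 kcal/mol above the complex of the two partners, with C2-C9 at 1.81 Å (bond order 0.83), O5-H2 at 0.96 Å (0.81), C2-H2 at 2.07 Å (0.02).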